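`CN=[C:3]=[N:5]C.N#Cc1cccc([C:7](=[O:1])[OH:9])c1`

One group separates these two reactions: the aryl ring on C7 is 3-cyanophenyl in one member and 4-fluorophenyl in the other. Everything else is the same. The 3-cyanophenyl member is drawn as `CN=[C:3]=[N:5]C.N#Cc1cccc([C:7](=[O:1])[OH:9])c1>>C/N=[C:3](/[NH:5]C)[O:1][C:7](c1cccc(C#N)c1)=[O:9]` and the 4-fluorophenyl member as `CN=[C:3]=[N:5]C.Fc1ccc([C:7](=[O:1])[OH:9])cc1>>C/N=[C:3](/[NH:5]C)[O:1][C:7](c1ccc(F)cc1)=[O:9]`.

Read the drawing from the acid end. H9 leaves O9 and goes to N5, while O1 attaches to C3. Two bonds form, N5-H9 and C3-O1, and O9-H9 breaks, in the same step. C7 neither gains nor loses a bond as drawn, yet it carries both O1 and O9. The change sits next to atoms that gain or lose a bond, and on none of them. Two questions are open. How high is the barrier in each member? And what does each transition state look like, bond by bond?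

The barrier comes up for answer now. For the energies here, barriers are counted from the separated molecules; unless something else is named they are given in electronic energy, in the gas phase, at ωB97M-V/def2-TZVP//B3LYP-D3(BJ)/def2-SVP. From the 3-cyanophenyl member to the 4-fluorophenyl member the barrier in electronic energy above the separated molecules at ωB97M-V/def2-TZVP//B3LYP-D3(BJ)/def2-SVP in the gas phase goes up by 1.8 kcal/mol, from 3.8 kcal/mol to 5.6 kcal/mol.

Now the transition states. For the bonds taken one at a time, the bond orders are of Wiberg's kind, in the IAO basis, at B3LYP-D3(BJ)/def2-SVP. The changed ring stands on C7, and O9 and O1 are bonded to it. The bonds to ask about next are O9-H9 and C3-O1. Which of them has come further? In the calculation, O9-H9 is further along than C3-O1 at the transition state of the 3-cyanophenyl member, and O9-H9 is further along than C3-O1 at the transition state of the 4-fluorophenyl member.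

Then the two bonds of H9, the one it leaves and the one it joins. At the transition state of the 3-cyanophenyl member, O9-H9 and N5-H9 are about equally far along, and O9-H9 and N5-H9 are about equally far along at the transition state of the 4-fluorophenyl member.

That leaves N5-H9 and C3-O1, the two bonds that form. At the transition state of the 3-cyanophenyl member, N5-H9 is further along than C3-O1, and N5-H9 is further along than C3-O1 at the transition state of the 4-fluorophenyl member.

How do the two members compare in these shares when set side by side? Computed, the two members are about the same in the mean share of their change in bond order that the three forming and breaking bonds have made, the share of its change in bond order that N5-H9 has made, the share of its change in bond order that C3-O1 has made, the share of its change in bond order that O9-H9 has made and the synchronicity, all at the transition state.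

Where on the path does the saddle point stand? The transition state is central in both members.

Where does the step end? The reaction energy in electronic energy between the separate, relaxed molecules of the two sides at ωB97M-V/def2-TZVP//B3LYP-D3(BJ)/def2-SVP in the gas phase for the 3-cyanophenyl member, -18.5 kcal/mol, and that for the 4-fluorophenyl member, -18.8 kcal/mol, are about the same.

The method that built the geometries has its own barriers: the barrier in electronic energy above the separated molecules at B3LYP-D3(BJ)/def2-SVP in the gas phase for the 3-cyanophenyl member, -1.7 kcal/mol, is lower than that for the 4-fluorophenyl member, -0.1 kcal/mol.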